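`CC(=O)[CH:5]=[N+:9]=[N-:4].C[C:8]#[C:6]C(F)F`

On the board we have two bonds to make, C5-C6 and N4-C8, and the step as drawn is `CC(=O)[CH:5]=[N+:9]=[N-:4].C[C:8]#[C:6]C(F)F>>CC(=O)[C@@H:5]1[N:9]=[N:4][C:8](C)=[C:6]1C(F)F`. As drawn, from left to right, this step is a 1,3-dipolar cycloaddition of a diazo compound to an alkyne.

Let us read the left side slowly. The diazo compound `CC(=O)[CH:5]=[N+:9]=[N-:4]` has C5 carrying one hydrogen and the acetyl group, and C5 is joined by a double bond to N9, which in turn is joined by a double bond to N4. N9 bears the formal positive charge and N4 the formal negative one. The alkyne `C[C:8]#[C:6]C(F)F` has C8 and C6 joined by a triple bond; C8 carries a methyl group and C6 carries a difluoromethyl group. C5 and N4 are the two outer atoms of the three-atom chain, and they are the atoms that take up the new bonds. C5 bonds to C6, the carbon with the difluoromethyl group, and N4 bonds to C8, the carbon with the methyl group.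

Nothing has to break entirely, as no atom leaves either molecule. Instead, C5-N9 drops to a single bond and C6-C8 drops to a double bond. On the right side the formal charges are gone, and N9 and N4 are joined by a double bond. The product `CC(=O)[C@@H]1N=NC(C)=C1C(F)F` is a ring of five atoms.

Now we walk the path from the reactant end, and we need our conventions for that. Unless something else is named, an energy here is an electronic energy at B3LYP-D3(BJ)/def2-SVP in the gas phase and a barrier is counted from the complex of the two partners. By bond order is meant the Wiberg bond order in the IAO basis. We start by reading the distances C5-C6 and N4-C8: the point at 3% of the stretch of the path in which the bonds change has an electronic energy at B3LYP-D3(BJ)/def2-SVP in the gas phase of 13.2 kcal/mol above the complex of the two partners, with 2.58 Å for C5-C6 (bond order 0.06), 2.59 Å for N4-C8 (0.06).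

Where along this stretch does the transition state lie? The transition state is reached at 34% of the stretch of the path in which the bonds change. How high does it stand? The calculation gives a 20.9 kcal/mol barrier above the complex of the two partners, in electronic energy at B3LYP-D3(BJ)/def2-SVP in the gas phase. Beside it we write a 22.3 kcal/mol barrier above the complex of the two partners, in electronic energy at ωB97M-V/def2-TZVP//B3LYP-D3(BJ)/def2-SVP in the gas phase. Is that transition state early or late, going by the two forming bonds? At the transition state the two forming bonds stand, on average, at 28% of their change in bond order; under 40% counts as early and over 60% as late, so it is early; the per cent of the stretch measures something else, the place on the way. The path has a single stage.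

We turn to C5-C6 and N4-C8 again: the point at 97% of the stretch of the path in which the bonds change has an electronic energy at B3LYP-D3(BJ)/def2-SVP in the gas phase of 27.3 kcal/mol below the complex of the two partners, with 1.56 Å for C5-C6 (bond order 0.96), 1.56 Å for N4-C8 (0.98). The point at 97% of that stretch is not the path's end: its energy stands 14.6 kcal/mol above the minimum at the product end of the path. The step has a reaction energy that comes to -41.9 kcal/mol between the minima at the two ends of the path, in electronic energy at B3LYP-D3(BJ)/def2-SVP in the gas phase.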